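`N#Cc1cccc([C:1]#[N+:4][O-:2])c1.C[C:8]#[C:6]Br`

Question: how high is the barrier of the step below, and what becomes of that number when the level of theory and the medium change?

On the dipole, C1 carries an aryl ring with a cyano group in the meta position and is bonded to N4, which in turn bears O2. As drawn, N4 has the formal positive charge and O2 the formal negative charge. On the other partner, C8 carries a methyl group and C6 carries a bromine atom. None of these reacting atoms bears a hydrogen. The reaction as drawn is `N#Cc1cccc([C:1]#[N+:4][O-:2])c1.C[C:8]#[C:6]Br>>C[c:8]1[c:1](-c2cccc(C#N)c2)[n:4][o:2][c:6]1Br`. As drawn, from left to right, this step is a 1,3-dipolar cycloaddition of a nitrile oxide to an alkyne. Two bonds form, C1-C8 and O2-C6, and the product ring has five atoms. The aryl ring stays on C1, the methyl group on C8 and the bromine on C6.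

From these structures the forecaster reasoned that the meta cyano group would lower the frontier orbitals of the dipole and make it a better electrophile. The forecaster judged the electronic match with this alkyne to be middling. It reasoned that the bromine on C6 would nudge the barrier upward against the oxygen end. The forecaster thought that the stiff alkyne carbons should add a cost for bending. The forecaster concluded with one figure for the barrier from these effects. For the reaction energy, the forecaster reasoned that two pi bonds would become two sigma bonds in a new aromatic ring. It expected the weak oxygen-nitrogen bond of the product to temper this gain.

Now the calculation. The level is ωB97M-V/def2-TZVP//B3LYP-D3(BJ)/def2-SVP in the gas phase, the energies are given in electronic energy and a barrier is counted from the separated molecules, unless something else is named. For the step as drawn, the calculation gives a barrier that comes to 17.8 kcal/mol above the separated molecules, in electronic energy at ωB97M-V/def2-TZVP//B3LYP-D3(BJ)/def2-SVP in the gas phase. The blind forecast of 14.0 kcal/mol for the barrier in electronic energy above the separated molecules at ωB97M-V/def2-TZVP//B3LYP-D3(BJ)/def2-SVP in the gas phase lies 3.8 kcal/mol under the calculated value.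

The next thing varied is the level of theory. Across four levels, keeping the structures of the saddle point and of the minima on both sides as B3LYP-D3(BJ)/def2-SVP gave them, the barrier in electronic energy above the separated molecules in the gas phase is 14.4 kcal/mol at B3LYP-D3(BJ)/def2-SVP, 15.0 kcal/mol at PBE0-D3(BJ)/def2-SVP, 18.2 kcal/mol at ωB97X-D/def2-SVP and 17.8 kcal/mol at ωB97M-V/def2-TZVP. Two of these levels can be compared directly with the level of the geometries. For the first of them, set against B3LYP-D3(BJ)/def2-SVP, PBE0-D3(BJ)/def2-SVP//B3LYP-D3(BJ)/def2-SVP moves the barrier, counted from the separated molecules, by 0.6 kcal/mol: the two values count as about the same; both barriers are in electronic energy in the gas phase. For the second, set against B3LYP-D3(BJ)/def2-SVP, ωB97X-D/def2-SVP//B3LYP-D3(BJ)/def2-SVP raises the barrier, counted from the separated molecules, by 3.8 kcal/mol; both barriers are in electronic energy in the gas phase.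

The last thing varied is the medium, and four continuum treatments come in. With the first, the barrier, counted from the separated molecules, moves by 0.9 kcal/mol on the way from the gas phase into a conductor-like polarizable continuum model of acetonitrile, at B3LYP-D3(BJ)/def2-SVP, in electronic energy: the two values count as about the same. With the second, the barrier, counted from the separated molecules, rises by 1.1 kcal/mol on the way from the gas phase into the SMD (solvation model based on density) continuum model of acetonitrile, at B3LYP-D3(BJ)/def2-SVP, in electronic energy. With the third, the barrier, counted from the separated molecules, moves by 0.6 kcal/mol on the way from the gas phase into a conductor-like polarizable continuum model of toluene, at B3LYP-D3(BJ)/def2-SVP, in electronic energy: the two values count as about the same. With the fourth, the barrier, counted from the separated molecules, rises by 1.5 kcal/mol on the way from the gas phase into the SMD (solvation model based on density) continuum model of toluene, at B3LYP-D3(BJ)/def2-SVP, in electronic energy.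

Where does the step lead? The path ends with a reaction energy that comes to -80.6 kcal/mol between the minima at the two ends of the path, in electronic energy at ωB97M-V/def2-TZVP//B3LYP-D3(BJ)/def2-SVP in the gas phase. The geometry's own level gives a reaction energy that comes to -73.4 kcal/mol between the minima at the two ends of the path, in electronic energy at B3LYP-D3(BJ)/def2-SVP in the gas phase. The two sides show a reaction energy that comes to -86.3 kcal/mol between the separate, relaxed molecules of the two sides, in electronic energy at ωB97M-V/def2-TZVP//B3LYP-D3(BJ)/def2-SVP in the gas phase. The blind forecast of -70.0 kcal/mol for the reaction energy in electronic energy between the separate, relaxed molecules of the two sides at ωB97M-V/def2-TZVP//B3LYP-D3(BJ)/def2-SVP in the gas phase lies 16.3 kcal/mol over the calculated value.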